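What happens when this ring gives up its sulfur dioxide, and how high is the barrier for that step?

Start from the drawing, `CCO[C:4]1=[CH:5][CH:10]=[CH:3][CH2:2][S:6](=O)(=O)[CH2:8]1>>CCO[C:4](/[CH:5]=[CH:10]\[CH:3]=[CH2:2])=[CH2:8].O=[S:6]=O`: S6 carries two oxygens by double bonds and stands between two methylene carbons, C2 and C8. The other neighbour of C2 is C3, a ring carbon double-bonded to C10, and the other neighbour of C8 is C4, which bears the ethoxy group. The step drawn here, read from left to right, is a cheletropic loss of sulfur dioxide from a 2,7-dihydrothiepine 1,1-dioxide to a hexa-1,3,5-triene whose middle double bond is cis along the chain.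

The ring as drawn has seven atoms, C4, C5, C10, C3, C2, S6 and C8, with double bonds at C4-C5 and C3-C10, linked through the single bond C5-C10. Both bonds to sulfur, C2-S6 and C8-S6, break in the same step, and S6 leaves with its two oxygens as a separate molecule. C2-C3 rises to a double bond, C4-C8 rises to a double bond and C5-C10 rises to a double bond, while C3-C10 and C4-C5 each drop to a single bond. C2 and C8 are now the two methylene ends of an open chain.

Electronic energies in the gas phase, barriers from the reactant at its lowest located minimum; both levels on geometries from B3LYP-D3(BJ)/def2-SVP. From B3LYP-D3(BJ)/def2-SVP to ωB97M-V/def2-TZVP this step's barrier goes from 17.4 kcal/mol to 36.0 kcal/mol: by +18.6 kcal/mol. Over 109 steps of the class, computed alike, that change has a median of +16.9 kcal/mol; its middle eight tenths run from +16.1 kcal/mol to +17.3 kcal/mol: this step lies over the upper end of that span. For a next step computed alike expect the barrier at ωB97M-V/def2-TZVP within 0.8 kcal/mol of its barrier at B3LYP-D3(BJ)/def2-SVP plus the class's median: it held in eight of ten or more of these steps. If nothing is added, this step's barrier at B3LYP-D3(BJ)/def2-SVP is 18.6 kcal/mol off the one at ωB97M-V/def2-TZVP; adding the median gives 34.3 kcal/mol and leaves 1.7 kcal/mol: outside the allowance. This step is itself among the 109 steps counted.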